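One bond has to be made in `CC(=O)c1ccc([C-:8]([CH:9]=[CH2:4])[N+:2]#[C:1]C)cc1>>CC(=O)c1ccc([C:8]2=[CH:9][CH2:4][C:1](C)=[N:2]2)cc1`, and that bond is C1-C4; no bond has to be broken. Take the left side atom by atom. C8 bears the formal negative charge and has three neighbours: N2, C9 and a benzene ring that carries an acetyl group para to C8. C9 is doubly bonded to C4, a methylene end. N2 bears the formal positive charge and is triply bonded to C1, and C1 carries a methyl group. So C1 and C4 stand at the two ends of an open chain of five atoms, C1, N2, C8, C9 and C4, and the new bond joins those ends.

The molecule on the right holds a five-membered ring with one nitrogen atom in it. In that drawing C8-C9 rises to a double bond and C9-C4 drops to a single bond, while C1-N2 is drawn triple on the left and double on the right. The acetyl group and the benzene ring stand unchanged in both drawings.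

The step drawn here, read from left to right, is a 1,5-electrocyclisation of a C-vinyl nitrile ylide.

The drawings fix the bonds at the two ends of the path and leave open what lies between them. Two conventions apply to what comes next. Throughout, by bond order is meant the Wiberg bond order in the IAO basis. For the energies, barriers are counted from the minimum at the reactant end of the path; unless something else is named they are given in electronic energy, in the gas phase, at B3LYP-D3(BJ)/def2-SVP. Along the path the bonds change in one stage.

Where does the transition state lie? The transition state lies at 32% of the stretch of the path in which the bonds change. How high does that saddle point stand? The calculation arrives at a barrier in electronic energy above the minimum at the reactant end of the path at B3LYP-D3(BJ)/def2-SVP in the gas phase that comes to 11.7 kcal/mol, and beside it stands a barrier in electronic energy above the minimum at the reactant end of the path at ωB97M-V/def2-TZVP//B3LYP-D3(BJ)/def2-SVP in the gas phase that comes to 9.0 kcal/mol. How far has the bond change come at that point? Judged by how far the bond change has come at the transition state, 25% (under 40% early, over 60% late), the transition state is early; the per cent of the stretch says where it lies on the way, which is another measure.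

Now the path itself, and the pair to look at is C1 and C4: at 32% of the stretch of the path in which the bonds change the electronic energy at B3LYP-D3(BJ)/def2-SVP in the gas phase is 11.7 kcal/mol above the minimum at the reactant end of the path, with C1-C4 at 2.42 Å (bond order 0.30). At which point of the stretch does C1-C4 reach half of its change? C1-C4 reaches half of its change at 51% of the stretch of the path in which the bonds change. C1 and C4 remain the atoms to look at: at 74% of the stretch of the path in which the bonds change the electronic energy at B3LYP-D3(BJ)/def2-SVP in the gas phase is 8.3 kcal/mol below the minimum at the reactant end of the path, with C1-C4 at 1.94 Å (bond order 0.80).

At 74% of that stretch the path is not yet at its end: the energy there lies 33.8 kcal/mol above the minimum at the product end of the path. The step as a whole has a -42.1 kcal/mol reaction energy in electronic energy between the minima at the two ends of the path at B3LYP-D3(BJ)/def2-SVP in the gas phase. With the geometries unchanged, a better level, ωB97M-V/def2-TZVP, gives this step a reaction energy of -51.7 kcal/mol.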